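I begin with the drawing: `CCC[NH2+:1][BH3-:9].C1C[C:7](=[O:4])C1>>CCC[NH:1][BH2:9].C1C[CH:7]([OH:4])C1`. I read the left side first. N1 carries a propyl group and H1. B9 sits directly on N1 and carries H9. The other molecule is a ring of four carbon atoms with a carbonyl group on it. C7 is the ring carbon that bears O4. I see no substituent on the carbons next to C7.

The step drawn here, read from left to right, is a transfer of two hydrogens from an amine borane to a carbonyl group. Partner A is `[BH3-:9][NH2+:1]CCC`, which bears H1, N1, H9 and B9, and partner B is `[O:4]=[C:7]1CCC1`, which bears O4 and C7.

Now I commit to the bookkeeping. H1-O4 forms. H9-C7 forms. H1-N1 breaks. B9-H9 breaks. C7-O4 drops to a single bond. I fix my terms before I go on: charges are IAO charges and bond orders are Wiberg bond orders in the IAO basis, at B3LYP-D3(BJ)/def2-SVP.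

What would one expect from these structures alone? The forecaster reasoned that the transfer would avoid fully charged intermediates. It assumed that the gas phase would give no help to developing charges. From that the forecaster guessed a figure for the barrier. Then the two hydrogens. The forecaster thought the B9-H9 bond would be weak and C7 would become strongly electrophilic. It reasoned that the proton transfer would trail, since O4 would turn basic only once electron density had shifted. It expected H9-C7 to be further along than H1-O4 at the saddle point. It expected H9-C7 to sit partway to a normal carbon-hydrogen bond. It expected H1-O4 to stay distant from its final short value.

I go to the saddle point now. The optimised structure has 1.35 Å for H1-O4 and 1.36 Å for H9-C7 and 1.15 Å for H1-N1 and 1.38 Å for B9-H9 at the transition state. The forecast of 1.45 Å for H1-O4 is 0.10 Å longer than the calculated value and counts as a hit. The forecast of 1.40 Å for H9-C7 is 0.04 Å longer than the calculated value and counts as a hit. I need the end points to read these lengths. The reactant side supplies H1-N1 at 1.03 Å at the reactant end of the path and B9-H9 at 1.23 Å. The product side supplies H1-O4 at 0.97 Å at the product end of the path and H9-C7 at 1.11 Å.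

How far has each bond come? H1-O4 has made 32% of its change in bond order at the transition state, and H9-C7 has made 47% of its change in bond order. On the two new bonds, the blind forecast that H9-C7 would be further along than H1-O4 at the transition state has the numbers leaning in its favour: they put H9-C7 ahead, though not by enough on every measure for a firm call. I turn to the bonds that break. H1-N1 has made 31% of its change in bond order at the transition state, and B9-H9 has made 49% of its change in bond order. B9-H9 is further along than H1-N1 at the transition state. For the hydrogen on nitrogen, along the path H1-O4 and H1-N1 change together.

Where does this point lie on the path? The saddle point is early, and on average the four forming and breaking bonds stand at 40% of their change in bond order at the transition state. The path runs in one stage.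

Which partner gives electrons? In the calculation, partner A has given up 0.27 e of charge at the transition state.

How high is the climb? Unless something else is named, barriers are counted from the separated molecules and given in electronic energy, in the gas phase, at ωB97M-V/def2-TZVP//B3LYP-D3(BJ)/def2-SVP. The calculation gives a barrier of 7.8 kcal/mol at ωB97M-V/def2-TZVP//B3LYP-D3(BJ)/def2-SVP in the gas phase, in electronic energy, above the separated molecules. The blind forecast of 20.0 kcal/mol for the barrier in electronic energy above the separated molecules at ωB97M-V/def2-TZVP//B3LYP-D3(BJ)/def2-SVP in the gas phase lies 12.2 kcal/mol over the calculated value.

What does it cost to bend each partner into shape? The electronic distortion energy of partner B at B3LYP-D3(BJ)/def2-SVP in the gas phase, 17.3 kcal/mol, is smaller than that of partner A, 21.2 kcal/mol. Against that cost stands an electronic interaction energy of -36.6 kcal/mol between the two distorted partners at the transition state at B3LYP-D3(BJ)/def2-SVP in the gas phase.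

Where does the step end? It ends at a -17.0 kcal/mol reaction energy at ωB97M-V/def2-TZVP//B3LYP-D3(BJ)/def2-SVP in the gas phase, in electronic energy, between the separate, relaxed molecules of the two sides.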